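The step `C/[CH:6]=[CH:5]\[CH2:4][O:9]/[CH:1]=[CH:2]/OC(F)(F)F>>C[C@@H:6]([CH:5]=[CH2:4])[C@H:2](OC(F)(F)F)[CH:1]=[O:9]` has one bond to make, C2-C6, and one to break, O9-C4. Read along the reactant, the six reacting atoms lie in one chain: C2, C1, O9, C4, C5, C6. C2 and C6 are the two ends of that chain, so the new bond joins end to end, and O9-C4 is the middle link of the five. The reactant is a substituted allyl vinyl ether: double bonds stand at both ends of the chain, and the ether oxygen O9 links them through the methylene carbon C4. C6 carries a methyl group and C2 carries a trifluoromethoxy group. The drawing has the methyl group cis to C4 across the C5-C6 double bond, and O9 trans to the trifluoromethoxy group across the C2-C1 double bond.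

The other bonds of the chain change order in the same step. C1-O9 rises to a double bond, so O9 ends as the carbonyl oxygen of an aldehyde at C1, and C2-C1 drops to a single bond. C4-C5 rises to a double bond and C5-C6 drops to a single bond, so that C4 becomes the terminal methylene of a vinyl group on C6. No atom enters or leaves: the product `[CH2:4]=[CH:5][C@H:6](C)[C@@H:2]([CH:1]=[O:9])OC(F)(F)F` is an isomer of the reactant, and neither drawn molecule holds a ring. C2 and C6 are both stereocentres in the product as drawn. C2 holds hydrogen, the trifluoromethoxy group, the aldehyde carbon C1 and C6; C6 holds hydrogen, the methyl group, the vinyl group and C2. The ring belongs to the saddle point alone: there the reacting atoms form a ring of six atoms in a chair. How high is the climb to that chair?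

Energies are electronic, at B3LYP-D3(BJ)/def2-SVP; the barrier is counted from the minimum at the reactant end of the path; each number in a solvent rests on single points at the gas-phase geometries and is set against the gas phase; 0.5 kcal/mol or less counts as about the same. The calculation gives this step a barrier of 22.0 kcal/mol in the gas phase. For acetonitrile, the conductor-like model lowers the barrier by 0.7 kcal/mol; SMD lowers it by 0.2 kcal/mol: the second counts as about the same as in the gas phase. For toluene, the conductor-like model lowers the barrier by 0.4 kcal/mol; SMD lowers it by 0.1 kcal/mol: both count as about the same as in the gas phase. Acetonitrile and toluene leave the barrier about where the other does, 0.3 kcal/mol apart, both in the conductor-like model. By charge is meant the IAO charge. The labelled atoms are C1, C2, C4, C5, C6 and O9, the six atoms of the chain as drawn, and at them C2-C6 forms, O9-C4 breaks, C1-O9 and C4-C5 rise to double bonds, and C2-C1 and C5-C6 drop to single bonds. At the transition state the labelled atoms bear 0.17 e more charge, signs aside, than at the reactant end of the path. Of every 100 steps computed alike whose labelled atoms bear over 0.10 e more charge, signs aside, at the transition state, acetonitrile in the conductor-like model lowers the barrier in 64, leaves it about the same in 21 and raises it in 15: this step is one of the 64 with the lower barrier; in SMD acetonitrile leaves this step's barrier about the same.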